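`N(/N=C/c1cc(ccc1)[N+](=O)[O-])[CH2:4][C:3](=[O:5])[NH:6][c:2]1[c:7](C#N)c2CCCCc2s1`

Every bond survives this step. The thiophene ring, the cyano group on C7, the fused carbon ring and the side chain on C4 sit unchanged at both ends. Here is the molecule. `N(/N=C/c1cc(ccc1)[N+](=O)[O-])[CH2:4][C:3](=[O:5])[NH:6][c:2]1[c:7](C#N)c2CCCCc2s1` I read the moving part as C3-N6. C3 carries O5 and C4. N6 carries H6 and C2, a thiophene carbon. The step is a rotation around the bond from carbon to nitrogen in an N-aryl amide. I want numbers for it. The neural network potential OrbMol v2 provided both geometries and energies.

The forecaster saw a note on the starting form, the drawing and the kind of step, and no number, and reasoned that the turn had to break the overlap between the nitrogen lone pair and the carbonyl. It judged the starting form especially favoured, with O5 sitting against the thiophene sulfur in an attractive contact, the amide conjugated with the ring, and H6 leaning towards the side-chain nitrogen on C4. It thought the end form lost these benefits, with the bulky ring beside C4 and probably twisted out of the amide plane, and it put that form clearly uphill, beyond a plain anilide. It reasoned that the aryl group and its cyano group pulled on the nitrogen lone pair and weakened the amide resonance, which brought the barrier under that of an alkyl amide, while the extra comfort of the start pushed it back up. It also noted that the gas phase offered no help to the polar start. At the saddle it pictured the nitrogen pyramidalised and the resonance gone, with the axis stretched towards a single bond.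

I turn to the calculation and watch the atoms first. In the first minimum C2 stands on the side of O5, and in the second minimum H6 does. The torsion angle O5-C3-N6-H6 is about 180° in the first minimum, 66° in the transition structure and about 5° in the second minimum. The dihedral angle O5-C3-N6-C2 moves from about 0° through -65° at the saddle point to about 180°. At the saddle point C2 and H6 straddle the carbonyl plane and lean toward O5. Now I check the bonds. C3-N6 comes to 1.45 Å at the saddle, against 1.36 Å in the first minimum and 1.38 Å in the second minimum. C3-O5 reads 1.19 Å at the transition state, against 1.21 Å in the first minimum and 1.21 Å in the second minimum. The sum of the three bond angles at N6 is 360° in the first minimum, about 340° at the transition state and 359° in the second minimum. A turn about C2-N6 comes with the motion: the twist about C2-N6 (zero when flat) is about 0° in the first minimum, about 35° at the saddle and about 45° in the second minimum. Only one of the two ways over the top was calculated. I go to the energies. Numbers mean gas-phase electronic energy, counted from the starting form. I read a barrier of 18.2 kcal/mol. The barrier comes from a single initial conformer. The step ends 5.4 kcal/mol above its start. That leaves a barrier of 12.8 kcal/mol for the way back. OrbMol v2 was fitted to ωB97M-V/def2-TZVPD. Now I set the forecast beside all this. On the barrier the forecaster said 17.0 kcal/mol, which is 1.2 kcal/mol too low. For end minus start the forecast stood at 6.0 kcal/mol, 0.6 kcal/mol too high. The guess for the axis at the transition state, 1.43 Å, came out 0.02 Å too short.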